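The forecaster in this case could see the structures of both sides, the bonds that change, the level and the medium; it could see no energy, no length and no other number from the calculation. The step as drawn is `C[C:1]1=[C:3](c2ncco2)[C@@H:7]2CC[C@H:9]1[C:5]2=[O:8]>>C[C:1]1=[CH:9]CC[CH:7]=[C:3]1c1ncco1.[C-:5]#[O+:8]`. The step drawn here, read from left to right, is a cheletropic loss of carbon monoxide from a cyclic ketone to a diene.

On the left stands a bicycle with three bridges between the bridgeheads C7 and C9. One bridge is the single carbonyl carbon C5, which carries O8. A second is a saturated chain of two methylene carbons. The third is the double bond between C1 and C3, with C1 joined to C9 and C3 joined to C7. A methyl group sits on C1 and an oxazolyl group on C3. On the right, C5 and O8 have left as carbon monoxide, and the remaining ring of six carbon atoms holds two double bonds linked by C3-C1. Two bonds break, C7-C5 and C9-C5. C7-C3 and C1-C9 rise to double bonds, C3-C1 drops to a single bond, and C5-O8 gains the triple bond drawn for carbon monoxide.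

The forecaster reasoned that opening the bicycle and releasing a very stable small molecule should give the step a large driving force. It concluded that the transition state should come early. The forecaster thought that the methyl group and the oxazolyl group should both stabilise the developing diene and would ease the barrier somewhat. The forecaster guessed a value for the barrier from these considerations. It also reasoned, mistakenly, that the oxazolyl group on C3 could delocalize developing character at C7 better than the methyl group could at C9; in fact C3 is the middle carbon of the allyl unit C7-C3-C1, so a charge or radical at C7 does not spread into a group on C3. It expected C7-C5 to be the longer breaking bond at the transition state, and it guessed a length for each of the two.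

Three questions now go to the calculation: how high the climb is, how long the two breaking bonds become, and where on the path the saddle point lies. The level is M06-2X/def2-TZVP//B3LYP-D3(BJ)/def2-SVP in the gas phase and the energies are given in free energy (harmonic, 1 M), unless something else is named; a barrier is counted from the reactant at its lowest located minimum. The climb comes out as a barrier of 33.5 kcal/mol in free energy (harmonic, 1 M) above the reactant at its lowest located minimum at M06-2X/def2-TZVP//B3LYP-D3(BJ)/def2-SVP in the gas phase. The blind forecast of 19.0 kcal/mol for the barrier in free energy (harmonic, 1 M) above the reactant at its lowest located minimum at M06-2X/def2-TZVP//B3LYP-D3(BJ)/def2-SVP in the gas phase lies 14.5 kcal/mol under the calculated value.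

The optimised transition state has a single imaginary frequency of 488i cm-1, and the path runs in one stage. In the motion across it, of the stretching of the two breaking bonds in the imaginary mode, C7-C5 makes up 64%, and of the stretching of the two breaking bonds in the imaginary mode, C9-C5 makes up 36%.

Now the geometry of the two breaking bonds. The bicycle itself has C7-C5 measuring 1.54 Å at the reactant end of the path and C9-C5 measuring 1.55 Å. The optimised structure of the transition state has C7-C5 measuring 2.03 Å at the transition state. The forecast of 2.20 Å for C7-C5 is 0.17 Å longer than the calculated value. The other breaking bond appears as C9-C5 measuring 2.20 Å. The forecast of 2.05 Å for C9-C5 is 0.15 Å shorter than the calculated value and counts as a hit. C9-C5 at the transition state, 2.20 Å, is longer than C7-C5, 2.03 Å. The forecast that C7-C5 would be the longer breaking bond does not hold.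

The question of position needs the electronic structure as well. By bond order is meant the Wiberg bond order in the IAO basis, by charge the IAO charge, at B3LYP-D3(BJ)/def2-SVP. The two breaking bonds appear as C7-C5 with a bond order of 0.43 at the transition state and C9-C5 with a bond order of 0.33. The bonds of the coming diene show C7-C3 with a bond order of 1.31, C1-C9 with a bond order of 1.43 and C3-C1 with a bond order of 1.29. The carbonyl bond stands apart with C5-O8 with a bond order of 2.23. Two charges can be set side by side for the atom that leaves the ring, a charge of 0.40 e on C5 at the reactant end of the path and a charge of 0.19 e on C5 at the transition state.

Measured against the two ends of the path, C7-C5 has made 53% of its change in bond order, and C9-C5 has made 64% of its change in bond order. On average the two breaking bonds stand at 58% of their change in bond order, with a synchronicity of 0.91 at the transition state. The blind forecast that the transition state would be early does not hold: the saddle point is central.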